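`C[NH:2][C:6](C)(C)[C:8](N)=[O:7]`

The primary amide carbon C8 carries the doubly bonded oxygen O7 and an amino group, and bonded to C8 stands the carbon C6, which bears two methyl groups and the methylamino nitrogen N2: `C[NH:2][C:6](C)(C)[C:8](N)=[O:7]>>C[NH:2][C@:8]1(N)[O:7][C:6]1(C)C`. The steps classed with this one are steps that start from one molecule, taken from two public data sets and computed anew; they share one pattern of bonds with it: a carbon-nitrogen bond forms, a carbon-oxygen bond forms, a carbon-nitrogen bond breaks and a carbon-oxygen double bond becomes a single bond. Of a structure only the changing bonds, and which of them have an atom in common, decide on membership; 9 non-hydrogen atoms is the largest member's size. The reactant is one open-chain, uncharged molecule, an alpha-amino amide. N2 carries a methyl group and one hydrogen, and neither C6 nor C8 carries a hydrogen. The C6-N2 bond breaks and the N2-C8 bond forms: the methylamino group passes from C6 to the neighbouring amide carbon. The C6-O7 bond forms, and the C8-O7 bond drops to a single bond. At the saddle point the reacting atoms N2, C8, O7 and C6 form a ring of four atoms. New in the product is a three-membered oxirane ring made up of C6, C8 and O7. C8 now bears O7, C6, the amino group and the methylamino group, and it is drawn as a stereocentre, while C6 bears O7, C8 and the two methyl groups. Electronic energies in the gas phase, barriers from the minimum at the reactant end of the path; both levels on geometries from B3LYP-D3(BJ)/def2-SVP. The barrier of this step: 76.3 kcal/mol at B3LYP-D3(BJ)/def2-SVP; 78.5 kcal/mol at ωB97M-V/def2-TZVP; the move, +2.2 kcal/mol. Of its class 109 steps are computed alike: for them that move has a median of -2.7 kcal/mol, and eight of ten lie between -5.6 kcal/mol and +1.6 kcal/mol: this step lies over the upper end of that span. The class moves by -2.7 kcal/mol in the median, by less than its allowance; on a single step the median may help or not; what carries over to a next step computed alike is the barrier at B3LYP-D3(BJ)/def2-SVP plus the class's median, with an allowance of 4.3 kcal/mol, as an estimate of the barrier at ωB97M-V/def2-TZVP: of the steps counted, eight of ten or more bear that out. Left as it stands, this step's 76.3 kcal/mol at B3LYP-D3(BJ)/def2-SVP lies 2.2 kcal/mol from its barrier at ωB97M-V/def2-TZVP; adding the median gives 73.6 kcal/mol and leaves 4.9 kcal/mol: outside the allowance; on this step the median added makes the miss larger, not smaller. This step belongs to the 109 steps counted.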